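The question is which bonds change in the step `C/[C:4]([N:7]=[N+:8]=[N-:6])=[N:9]\c1ccc(C=O)cc1>>C[c:4]1[n:7][n:8][n:6][n:9]1-c1ccc(C=O)cc1`, and what barrier the calculation gives for it. C4 carries a methyl group and, through a single bond, the azide chain N7, N8, N6, and it is double-bonded to N9; N9 carries a phenyl ring with a formyl group para to it. The step drawn here, read from left to right, is an azide-tetrazole ring closure. The reactant is an open-chain azide in which the central nitrogen N8 bears a formal positive charge and the terminal nitrogen N6 a formal negative charge. N9 and N6 stand at the two ends of the chain N9, C4, N7, N8, N6. The new bond is N9-N6, which forms between the imine nitrogen and the terminal azide nitrogen and closes a five-membered ring of one carbon and four nitrogens. C4-N7 gains double-bond character, and N9-C4 and N7-N8 each drop to a single bond. The product is a tetrazole with no formal charges as drawn: C4 bears the methyl group, and N9, bonded to C4 and N6, bears the formyl-substituted phenyl ring. Gas phase, electronic energies, barriers from the reactant at its lowest located minimum; the geometries come from B3LYP-D3(BJ)/def2-SVP. 18.4 kcal/mol at M06-2X/def2-TZVP, 15.5 kcal/mol at ωB97M-V/def2-TZVP: this step's barrier moves by -2.9 kcal/mol between the two. The median move among 430 steps of its class computed alike is -3.4 kcal/mol; between -3.6 kcal/mol and -2.9 kcal/mol fall eight of ten moves: this step lies at the upper edge of that span. The class's median added to the barrier at M06-2X/def2-TZVP estimates the barrier at ωB97M-V/def2-TZVP for a next step computed alike, 0.5 kcal/mol being the allowance: of the steps counted, eight of ten or more bear that out. With nothing added this step's barriers at M06-2X/def2-TZVP and at ωB97M-V/def2-TZVP lie 2.9 kcal/mol apart; with the median added the sum reads 15.0 kcal/mol and misses by 0.5 kcal/mol: within the allowance. This step belongs to the 430 steps counted.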